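The bonds that have to be made and broken in `CO[CH2:1][C:8]1([N+:6](=[O:9])[O-:4])CCCCC1>>CO[CH:1]=[C:8]1CCCCC1.[N:6](=[O:9])[OH:4]` are H1-O4, which forms, and H1-C1 and C8-N6, which break. The step drawn here, read from left to right, is a five-centre loss of nitrous acid from a nitroalkane.

The reactant `CO[CH2:1][C:8]1([N+:6](=[O:9])[O-:4])CCCCC1` contains a six-membered carbocycle. Its ring carbon C8 bears both the nitro group, through N6, and a methoxymethyl side chain. C1 is the methylene carbon of that chain, bonded to the ether oxygen and to C8, and H1 is one of its two hydrogens. H1 thus stands on the carbon next to the one that carries the nitrogen. O4 and O9 are the two oxygens on N6, and the drawing gives N6 a formal positive charge and O4 a formal negative one. On the product side, C1-C8 rises to a double bond in `CO[CH:1]=[C:8]1CCCCC1`, and `[O:9]=[N:6][OH:4]` departs with the former H1 on O4.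

Do these changes happen in one event, or does an intermediate stand between the two ends? In the calculation, the path has a single stage. The bond orders are of Wiberg's kind, in the IAO basis and the charges are IAO charges, at B3LYP-D3(BJ)/def2-SVP.

What does the saddle point look like, and which bond has come furthest there? The optimised structure has 1.29 Å for H1-O4 and 1.35 Å for H1-C1 and 2.32 Å for C8-N6 at the transition state. The two breaking bonds start from H1-C1 measuring 1.11 Å at the reactant end of the path and C8-N6 measuring 1.55 Å. The new bond ends with H1-O4 measuring 0.99 Å at the product end of the path. Around H1, the saddle point carries an H1-C1 bond order of 0.44 at the transition state and an H1-O4 bond order of 0.39. Along the path H1-C1 and H1-O4 change together, and H1-C1 and H1-O4 are about equally far along at the transition state. H1-C1 has covered 55% of the way to its product bond order at the transition state, and H1-O4 has covered 50% of the way to its product bond order.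

How do these two compare with the bond to nitrogen? The bond order of C8-N6 at the transition state, 0.18, is smaller than that of H1-C1, 0.44. C8-N6 has covered 78% of the way to its product bond order at the transition state, and at the transition state, C8-N6 is further along than H1-C1. The same structure shows a C1-C8 bond order of 1.34 at the transition state and an N6-O9 bond order of 1.69. On average the three forming and breaking bonds stand at 61% of their change in bond order, and the step has a synchronicity of 0.86 at the transition state. The saddle point is late.

What becomes of the charge on the two atoms that are parting from carbon? The calculation places a charge of 0.55 e on N6 at the reactant end of the path and a charge of 0.26 e on N6 at the transition state. For the migrating hydrogen, it places a charge of 0.13 e on H1 at the reactant end of the path and a charge of 0.26 e on H1 at the transition state.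

How high does this saddle point lie, and where does the step end? What follows is electronic energy with zero-point energy at ωB97M-V/def2-TZVP on geometries from B3LYP-D3(BJ)/def2-SVP in the gas phase, with each barrier counted from the minimum at the reactant end of the path, wherever nothing else is named. The calculation gives a barrier that comes to 42.1 kcal/mol in electronic energy with zero-point energy above the minimum at the reactant end of the path at ωB97M-V/def2-TZVP//B3LYP-D3(BJ)/def2-SVP in the gas phase. Does a surrounding medium move this barrier? The barrier, counted from the minimum at the reactant end of the path, moves by 0.4 kcal/mol on the way from the gas phase into the SMD (solvation model based on density) continuum model of acetonitrile, at B3LYP-D3(BJ)/def2-SVP, in electronic energy: the two values count as about the same. The step closes with a 9.9 kcal/mol reaction energy in electronic energy with zero-point energy between the minima at the two ends of the path at ωB97M-V/def2-TZVP//B3LYP-D3(BJ)/def2-SVP in the gas phase.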